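`C[C@]1(C2CC2)C[C@H:9]2[CH:4]=[N:3][C@@H:2]1[N:6]=[N:7]2>>C[C@]1(C2CC2)C[CH:9]=[CH:4][N:3]=[CH:2]1.[N:7]#[N:6]`

`CC(=O)[C@@]1(C)C[C@H:9]2[CH:4]=[N:3][C@@H:2]1[N:6]=[N:7]2>>CC(=O)[C@@]1(C)C[CH:9]=[CH:4][N:3]=[CH:2]1.[N:7]#[N:6]`

One class holds both reactions shown: taken from left to right as drawn, either one is a retro-Diels-Alder loss of dinitrogen from the bridged adduct of an azine and an alkene or allene.

The one change between the two structures is a single substituent: the cyclopropyl member has a cyclopropyl group where the acetyl member has an acetyl group. On the left-hand side of each reaction stands one bridged bicyclic molecule. Its bridgeheads are C2 and C9, and three bridges join them: N3 and C4, with a double bond between them; N6 and N7, also double-bonded; and a two-carbon bridge of one methylene and one quaternary carbon. On the right-hand side stand two molecules: a six-membered ring holding one nitrogen, and dinitrogen. In both members the bonds C9-N7 and N6-C2 are gone on the right-hand side. C9-C4 rises to a double bond and C2-N3 rises to a double bond, while N3-C4 drops to a single bond. N7-N6 is a triple bond on the right-hand side. The changed group sits on the quaternary carbon, which carries no label: that carbon is bonded directly to C2, so the group stands next to an atom whose bonds change. On the right-hand side the group has the same place, on the ring carbon next to C2, which now has its double bond to N3.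

Lower means more negative or less positive, and a lower member is named only where the two differ by more than 1.0 kcal/mol; the reaction energies compared are electronic ones, for the gas phase; both reaction energies are defined alike: the difference between the separate, relaxed molecules of the two sides, with the left-hand side subtracted; the four numbers rest on the structures optimised at B3LYP-D3(BJ)/def2-SVP. The cyclopropyl member's reaction energy at B3LYP-D3(BJ)/def2-SVP amounts to -30.9 kcal/mol, the acetyl member's to -29.5 kcal/mol; the two differ by 1.4 kcal/mol, with the cyclopropyl member the lower. At B3LYP-D3(BJ)/def2-TZVP the cyclopropyl member shows a reaction energy of -36.8 kcal/mol, the acetyl member one of -35.7 kcal/mol: the cyclopropyl member is lower in reaction energy by 1.1 kcal/mol. The difference, the acetyl member's reaction energy less the cyclopropyl member's, is itself a reaction energy: that of a formal exchange, the acetyl member's reaction run forwards and the cyclopropyl member's run backwards. The cyclopropyl member's reaction energy shifts by -5.9 kcal/mol between B3LYP-D3(BJ)/def2-SVP and B3LYP-D3(BJ)/def2-TZVP; the acetyl member's shifts by -6.2 kcal/mol: the difference goes from +1.4 kcal/mol to +1.1 kcal/mol, a change of 0.3 kcal/mol. The count for this class covers 416 pairs built from 385 reactions: a pair's difference changes by a median of 0.2 kcal/mol, against 5.7 kcal/mol for a reaction energy alone, both as sizes; in eight pairs out of ten the change is 0.5 kcal/mol or less; 191 pairs can be ranked at B3LYP-D3(BJ)/def2-SVP, and at B3LYP-D3(BJ)/def2-TZVP the ranking is unchanged in 182, reversed in none and lost, as too close, in 9; this pair was itself counted for the class. Given a further pair from this class, the difference at B3LYP-D3(BJ)/def2-TZVP can be put equal to the one at B3LYP-D3(BJ)/def2-SVP, a rule that is off by 0.5 kcal/mol or less eight times out of ten; the ranking is kept in 182 of 191 ranked pairs; one reaction energy alone shifts by 5.7 kcal/mol in the median, at least double the 0.2 kcal/mol of a difference; the accuracy of either level is not what these counts test. For this pair the rule is off by 0.3 kcal/mol, a miss within the 0.5 kcal/mol that covers eight pairs in ten; the ranking is the same both times: the cyclopropyl member lies lower at B3LYP-D3(BJ)/def2-SVP and at B3LYP-D3(BJ)/def2-TZVP.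

How often such an estimate holds was counted on some computed cases of the class; for further cases it may hold less often.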